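`[H]/[O+:4]=[C-:3]/[CH:5](O)[C:9](=C)N`

With a hydroxyl group on C5 and both an amino group and a methylene end on C9, the step as drawn is `[H]/[O+:4]=[C-:3]/[CH:5](O)[C:9](=C)N>>C=[C:9](N)/[C:3]([OH:4])=[CH:5]\O`. A carbon-carbon bond forms, a carbon-carbon bond breaks, a carbon-carbon single bond becomes a double bond and a carbon-oxygen double bond becomes a single bond: this pattern the step shares with the other members of its class, steps that start from one molecule, all from a public data set, all recomputed alike. For the class it counts which bonds change and which of them share an atom, nothing else in the molecule; no member has more than 10 non-hydrogen atoms. The reactant is an open chain of four carbons. C3 stands at one end of it, carries no hydrogen, has two neighbours, C5 and O4, and is drawn with a formal negative charge. O4 is double-bonded to C3, bears one hydrogen and is drawn with a formal positive charge. C5 holds one hydrogen besides its hydroxyl group and stands between C3 and C9. C9 is double-bonded to the methylene carbon. In the step, the C9 unit, with its amino group and methylene end, passes from C5 to C3: C9-C5 breaks and C3-C9 forms. C3-O4 drops to a single bond and C3-C5 rises to a double bond. At the saddle point, three of the four labelled atoms form a ring and the fourth lies outside it. In the product, which carries no formal charges, C3 bears the hydroxyl group of O4 and the C9 unit. Gas phase, electronic energies, barriers from the minimum at the reactant end of the path; the geometries come from B3LYP-D3(BJ)/def2-SVP. 21.9 kcal/mol at B3LYP/def2-SVP, 22.1 kcal/mol at B3LYP-D3(BJ)/def2-SVP: this step's barrier moves by +0.2 kcal/mol between the two. The 62 steps of its class computed alike show +0.1 kcal/mol in the median for that change, eight of ten between -0.1 kcal/mol and +0.5 kcal/mol: this step lies inside that span. In the median the class hardly moves, by +0.1 kcal/mol: what matters is the allowance; for a next step of this class computed alike, add the class's median to its barrier at B3LYP/def2-SVP and allow 0.4 kcal/mol either way for the barrier at B3LYP-D3(BJ)/def2-SVP: the sum lay that near in eight of ten or more of the steps counted. Left as it stands, this step's 21.9 kcal/mol at B3LYP/def2-SVP lies 0.2 kcal/mol from its barrier at B3LYP-D3(BJ)/def2-SVP; the sum with the median, 22.0 kcal/mol, is 0.1 kcal/mol off, within the allowance. This step is itself among the 62 steps counted.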